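`C/[CH:3]=[N+:5](/C)[O-:4].CC[C:9](C)=[CH2:1]`

The ring in which the bonds change has five atoms at the saddle point, C3, N5, O4, C9 and C1, and the reaction as drawn shows where each of them stands: `C/[CH:3]=[N+:5](/C)[O-:4].CC[C:9](C)=[CH2:1]>>CC[C@@:9]1(C)[O:4][N:5](C)[C@@H:3](C)[CH2:1]1`. The step drawn here, read from left to right, is a 1,3-dipolar cycloaddition of a nitrone to an alkene.

Which bonds does the drawing change? C3 carries a methyl group and a hydrogen, and N5 carries a methyl group and O4. In `[CH2:1]=[C:9](C)CC`, C9 carries a methyl group and an ethyl group, and C1 is the methylene end. C3-C1 forms and O4-C9 forms, and these are the two new bonds. C3-N5 drops to a single bond, and C1-C9 drops to a single bond. The saddle point is endo, with methyl as the reference group.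

Where was that saddle point found? It and the minima on both sides were optimised at B3LYP-D3(BJ)/def2-SVP in the gas phase, and every other level here is a single point on those geometries. What does each of those levels do to the barrier? How high does the barrier stand at each, and what of the energy of the whole step? Unless something else is named, barriers are counted from the separated molecules and given in electronic energy, in the gas phase, at B3LYP-D3(BJ)/def2-SVP.

One level shares its functional stem and its basis set with the geometry's own: B3LYP/def2-SVP. What does that single point do? In electronic energy in the gas phase, the change from B3LYP-D3(BJ)/def2-SVP to B3LYP/def2-SVP//B3LYP-D3(BJ)/def2-SVP raises the barrier, counted from the separated molecules, by 9.1 kcal/mol.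

Another level keeps the basis set and changes the functional: ωB97X-D/def2-SVP. What does this single point do? In electronic energy in the gas phase, the change from B3LYP-D3(BJ)/def2-SVP to ωB97X-D/def2-SVP//B3LYP-D3(BJ)/def2-SVP raises the barrier, counted from the separated molecules, by 2.6 kcal/mol.

The remaining level differs in functional and in basis set: M06-2X/6-31G(d). What happens there? In electronic energy in the gas phase, the change from B3LYP-D3(BJ)/def2-SVP to M06-2X/6-31G(d)//B3LYP-D3(BJ)/def2-SVP raises the barrier, counted from the separated molecules, by 1.8 kcal/mol.

With the shifts told, how high is the saddle point itself? The calculation starts from a 10.2 kcal/mol barrier in electronic energy above the separated molecules at B3LYP-D3(BJ)/def2-SVP in the gas phase. The first single point yields a 19.3 kcal/mol barrier in electronic energy above the separated molecules at B3LYP/def2-SVP//B3LYP-D3(BJ)/def2-SVP in the gas phase. The second yields a 12.8 kcal/mol barrier in electronic energy above the separated molecules at ωB97X-D/def2-SVP//B3LYP-D3(BJ)/def2-SVP in the gas phase. The third yields a 12.0 kcal/mol barrier in electronic energy above the separated molecules at M06-2X/6-31G(d)//B3LYP-D3(BJ)/def2-SVP in the gas phase.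

How does the product `CC[C@]1(C)C[C@H](C)N(C)O1` stand against the two reactants? The optimised minima have a reaction energy that comes to -31.6 kcal/mol in electronic energy between the separate, relaxed molecules of the two sides at B3LYP-D3(BJ)/def2-SVP in the gas phase. Taking the single points in the same sequence, the calculation finds a reaction energy that comes to -24.4 kcal/mol in electronic energy between the separate, relaxed molecules of the two sides at B3LYP/def2-SVP//B3LYP-D3(BJ)/def2-SVP in the gas phase. Next stands a reaction energy that comes to -38.1 kcal/mol in electronic energy between the separate, relaxed molecules of the two sides at ωB97X-D/def2-SVP//B3LYP-D3(BJ)/def2-SVP in the gas phase. Closing the list is a reaction energy that comes to -41.4 kcal/mol in electronic energy between the separate, relaxed molecules of the two sides at M06-2X/6-31G(d)//B3LYP-D3(BJ)/def2-SVP in the gas phase.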